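Notes to self on one blind forecast. The forecaster could see the structures, the bonds that change, the level and the medium, and it could see no number of the calculation. The reaction as drawn: `C1CN[C@H](COc2cn[c:9](c(Oc3ccc(nc3)Cl)c2)[Cl:6])C1.c1cc[n-:4]c1>>C(Oc1cn[c:9](c(c1)Oc1ccc(Cl)nc1)-[n:4]1cccc1)[C@H]1NCCC1.[Cl-:6]`.

As drawn, the step is an attack by an anion at a halogen-bearing aromatic carbon.

Reading the drawing: the substrate has two six-membered rings with one nitrogen each, joined through an oxygen, and each ring carries a chlorine. The chlorine on C9 is Cl6, and the other chlorine stands unchanged in the product. In the pyrrolide, N4 bears the formal negative charge. C9-N4 forms and C9-Cl6 breaks, and chloride leaves.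

The forecaster reasoned that the ring had only mild activation and no nitro-type acceptor. It expected one concerted displacement with no real adduct intermediate. The forecaster judged the pyrrolide a weak nucleophile because its charge was spread over its ring. It reasoned that the attraction between the two partners would have to be given up at the saddle point. On those points the forecaster guessed a value for the barrier.

For the geometry, a clear stretch of C9-Cl6 was expected. The forecaster reasoned that C9-N4 should be fairly advanced because a concerted displacement on such a ring would need substantial bonding from the nucleophile before chloride could depart.

Now the calculation. The geometries and energies stem from OrbMol v2, which is a neural network potential. The zero is the two partners' complex, in gas-phase free energy (298 K, 1 atm, low modes after Grimme).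

First question, how high the step stands: the calculation yields a barrier that comes to 25.5 kcal/mol. The blind guess of 21.0 kcal/mol for the barrier lay 4.5 kcal/mol too low. Just one starting arrangement and conformer of the partners was followed.

For the step as a whole, there is a reaction energy that comes to -15.6 kcal/mol from the first minimum to the last, where the products lie together as one complex.

Next, the two bonds. GFN2-xTB gave the Wiberg bond orders and the charges.

The incoming nitrogen comes first, and the saddle point has C9-N4 of length 1.89 Å at the transition state. The forecast of 1.82 Å for C9-N4 ended up 0.07 Å too short.

The same picture gives C9-N4 with a bond order of 0.48. For comparison, the product has a C9-N4 length of 1.41 Å at the product end.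

Then the leaving chlorine, where the saddle point shows C9-Cl6 with a bond order of 0.87 in the transition structure. On the reactant side stands C9-Cl6 measuring 1.74 Å at the path's reactant end, set against C9-Cl6 measuring 1.81 Å at the saddle point. The forecast of 2.15 Å for C9-Cl6 turned out 0.34 Å too long. The potential mimics ωB97M-V in def2-TZVPD. The energy of the saddle point was lowered by three tenths of a kcal/mol, to match DFT on related steps.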